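Start with what is on the drawing. The diazo carbon bears one hydrogen and the dimethylamide group, attached through its carbonyl carbon. On the alkyne, the trifluoromethyl group sits on one carbon and the other carbon bears a hydrogen. The reaction as drawn is `CN(C)C(=O)[CH:1]=[N+:5]=[N-:6].FC(F)(F)[C:2]#[CH:3]>>CN(C)C(=O)[C@@H:1]1[N:5]=[N:6][C:2](C(F)(F)F)=[CH:3]1`.

C1 is the diazo carbon, N5 is the nitrogen bonded to it, and N6 is the end nitrogen, with a formal positive charge on N5 and a formal negative charge on N6. C2 bears the trifluoromethyl group and C3 bears the alkyne hydrogen. Two new bonds have to form to reach the product: C1-C3 and N6-C2. They close a ring of C1, N5, N6, C2 and C3, so the drawn product has a five-membered ring.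

Read round that ring: C1 is joined to N5 and C3, N5 is doubly bonded to N6, N6 is joined to C2, and C2 is doubly bonded to C3. The drawing also fixes the orientation: the carbon with the amide is bonded to the alkyne carbon with the hydrogen, and the trifluoromethyl carbon stands next to N6. C1 keeps its hydrogen and is the one saturated carbon of the ring, with four different groups on it: hydrogen, the amide carbonyl carbon, N5 and C3. No atom leaves, and the two molecules become one.

At the saddle point the reacting atoms form a ring of five atoms, and the amide carbonyl group is s-trans to the C1-N5 bond.

No structure was relaxed in a solvent: each number there rests on single points at the gas-phase geometries and is set against the gas phase; energies are electronic, at B3LYP-D3(BJ)/def2-SVP, the barrier counted from the complex of the two partners; 0.5 kcal/mol or less counts as about the same. The calculation gives this step a barrier of 17.4 kcal/mol in the gas phase. C1-C3 and N6-C2 both form in the same step. In acetonitrile the conductor-like model lowers the barrier by 1.3 kcal/mol and SMD lowers it by 1.7 kcal/mol. The dimethylamide group stands on C1 and the trifluoromethyl group on C2 through the whole step. In toluene the conductor-like model lowers the barrier by 0.7 kcal/mol and SMD lowers it by 0.9 kcal/mol. N5 and N6 stay joined to each other from start to end. Acetonitrile leaves the barrier 0.6 kcal/mol below where toluene leaves it, both in the conductor-like model. Charges are IAO charges. The labelled atoms are the diazo carbon C1, its nitrogens N5 and N6 and the alkyne carbons C2 and C3, and at them C1-C3 and N6-C2 form, C1-N5 drops to a single bond and C3-C2 drops from a triple to a double bond, with N5-N6 drawn as a double bond on both sides. Signs aside, the labelled atoms bear 0.18 e less charge at the transition state than at the reactant end of the path. Of every 100 steps computed alike whose labelled atoms bear over 0.10 e less charge, signs aside, at the transition state, acetonitrile in the conductor-like model lowers the barrier in 31, leaves it about the same in 36 and raises it in 33: this step is one of the 31 with the lower barrier; in SMD acetonitrile lowers this step's barrier.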